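The first partner, `[H]/[N:1]=[N:4]/C=C`, is a diazene: N1 carries a hydrogen, N4 carries a vinyl group, and the two nitrogens are joined by a double bond. The second partner, `C[C:9](C)([NH2:7])[NH2:5]`, has a carbon, C9, that bears two methyl groups and two amino groups, N7 and N5; H5 is one of the hydrogens on N5. With labels the step is written `[H]/[N:1]=[N:4]/C=C.C[C:9](C)([NH2:7])[NH2:5]>>C[C:9](C)=[NH:5].C=C[N:4]([NH2:1])[NH2:7]`. Two bonds form, H5-N1 and N7-N4. Two bonds break, N5-H5 and C9-N7. In the drawn structures C9-N5 rises to a double bond and N4-N1 drops to a single bond. The products are the imine `C[C:9](C)=[NH:5]` and `C=C[N:4]([NH2:1])[NH2:7]`, in which N4 holds the vinyl group and two amino nitrogens. The reacting atoms H5, N5, C9, N7, N4 and N1 close a ring of six atoms at the transition state.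

From the structures alone a forecaster pictured an amino group and a hydrogen handed over in one cyclic event. The forecaster reasoned that the lone pair on N7 should engage N4 before the bond from C9 to N7 has to give way. It reasoned that this carbon-nitrogen cleavage would come at the end, so the path was expected to run in two stages through a single saddle point. The forecaster thought that forming and breaking bonds would both be partial at the saddle point, which should therefore lie in the middle of the path. The forecaster argued that the crowded diamine carbon should be glad to become an imine and that the nitrogen-nitrogen double bond should be cheap to give up. It judged that the cost of cleaving one carbon-nitrogen sigma bond and making a nitrogen-nitrogen single bond would be bearable, and its barrier was guessed accordingly.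

Two conventions are needed to follow the path: unless something else is named, an energy here is an electronic energy at B3LYP-D3(BJ)/def2-SVP in the gas phase, and a barrier is counted from the complex of the two partners; charges are IAO charges and bond orders are Wiberg bond orders in the IAO basis.

The place to look on the reactant side of the path is the gap between the amino nitrogen and the vinyl-bearing nitrogen, set against the two bonds of the diamine that are to be given up. The calculation finds that 25% into the stretch of the path in which the bonds change, the electronic energy at B3LYP-D3(BJ)/def2-SVP in the gas phase stands at 33.4 kcal/mol above the complex of the two partners; H5-N1 is 1.97 Å long (bond order 0.07), N7-N4 is 2.07 Å long (0.21), N5-H5 is 1.02 Å long (0.86), C9-N7 is 1.50 Å long (0.93).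

What to look at next is the same four bonds at the top of the profile, above all the link of C9 to the migrating nitrogen and the position of H5 between its two nitrogens. In the optimised saddle point, 67% into that stretch the energy stands at 54.3 kcal/mol; H5-N1 is 1.71 Å long (bond order 0.17), N7-N4 is 1.46 Å long (0.91), N5-H5 is 1.07 Å long (0.73), C9-N7 is 1.90 Å long (0.50).

Where does this point lie within the whole change? The transition state comes at 67% of the stretch of the path in which the bonds change. Concerning its position: the blind forecast that the transition state would be central holds: judged by how far the bond changes have come, the transition state is central.

The heavy-atom bonds can now be set in sequence. The forecast that N7-N4 would change before C9-N7 along the path holds: along the path C9-N7 lags behind N7-N4. For the hydrogen, along the path N5-H5 and H5-N1 change together, and along the path H5-N1 lags behind N7-N4. As to the number of stages, the blind forecast that the path would run in two stages does not hold: the path runs in one stage.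

There remains the height of the climb. The path itself has a barrier of 54.3 kcal/mol in electronic energy above the complex of the two partners at B3LYP-D3(BJ)/def2-SVP in the gas phase. A single-point energy on the same geometries yields a barrier of 59.4 kcal/mol in electronic energy above the complex of the two partners at ωB97M-V/def2-TZVP//B3LYP-D3(BJ)/def2-SVP in the gas phase. On the height, the blind forecast of 31.0 kcal/mol for the barrier in electronic energy above the complex of the two partners at B3LYP-D3(BJ)/def2-SVP in the gas phase was 23.3 kcal/mol too low.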